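`[CH3:5][OH:8].CC(C)C[C:9](C(F)(F)F)=[O:6]>>[CH2:5]=[O:8].CC(C)C[C@@H:9](C(F)(F)F)[OH:6]`

`[CH3:5][OH:8].FC(F)(F)[C:9](C1OCCO1)=[O:6]>>[CH2:5]=[O:8].FC(F)(F)[C@H:9](C1OCCO1)[OH:6]`

As drawn, from left to right, either reaction is an uncatalysed transfer of two hydrogens from an alcohol to a carbonyl group.

One group is swapped between the two structures: the isobutyl member carries an isobutyl group where the 1,3-dioxolan-2-yl member carries a 1,3-dioxolan-2-yl group. That group stands directly on C9, the carbonyl carbon of the ketone, an atom that gains a bond in the reaction. In the isobutyl member a methylene carbon joins the chain to C9, and the branch point lies one carbon out from there. The 1,3-dioxolan-2-yl group is a saturated ring. The ring has five atoms, two of them oxygen. In the 1,3-dioxolan-2-yl member, the ring carbon between those two oxygens is the one bonded to C9. Everything else is shared. C9 also bears a trifluoromethyl group and is double-bonded to O6 in both ketones, and the partner in both is methanol, with H5 on C5 and H8 on O8. Two bonds break, H5-C5 and O8-H8, and two form, H5-C9 and H8-O6. C5-O8 rises to a double bond, and C9-O6 drops to a single bond. Methanol ends as formaldehyde. Each ketone ends as a secondary alcohol that keeps its group on C9.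

A gap is called only where it is larger than 1.0 kcal/mol; each structure is optimised at B3LYP-D3(BJ)/def2-SVP, and the harmonic frequencies are computed on it at the same level; the barriers are given at B3LYP-D3(BJ)/def2-SVP, in the gas phase, all of them; either member's barrier starts from the separated molecules; a free energy here means 298.15 K and an ideal gas at 1 atm for every molecule; the free energy, unlike the electronic energy, counts that two separate molecules give up free motion to reach one saddle point.

The barriers in electronic energy are 19.9 kcal/mol for the isobutyl member and 13.8 kcal/mol for the 1,3-dioxolan-2-yl member: the two lie 6.1 kcal/mol apart, and the 1,3-dioxolan-2-yl member has the lower barrier.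

The isobutyl member's barrier stands at 30.1 kcal/mol and the 1,3-dioxolan-2-yl member's at 23.7 kcal/mol in free energy; the gap is 6.4 kcal/mol, and the lower barrier is the 1,3-dioxolan-2-yl member's.

From electronic energy to free energy the isobutyl member's barrier moves by +10.2 kcal/mol and the 1,3-dioxolan-2-yl member's by +9.9 kcal/mol; the gap between the two, counted as the 1,3-dioxolan-2-yl member's barrier less the isobutyl member's, changes from -6.1 kcal/mol to -6.4 kcal/mol, by 0.3 kcal/mol.

Among 257 counted pairs that 234 reactions of the class form, barriers move by 9.8 kcal/mol in the median, gaps by 0.5 kcal/mol, each taken without its sign; in eight of ten pairs the gap moves by 0.9 kcal/mol at most; where the gap is called in electronic energy, in 139 pairs, the order holds in free energy in 113, turns in none and is too close to call in 26; the class's count takes in this pair too.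

With a further pair of the class in view, the estimate of the gap in free energy is the gap in electronic energy, to within 0.9 kcal/mol in eight cases of ten; a barrier by itself moves by 9.8 kcal/mol in the median, at least twice as far as a gap (0.5 kcal/mol); these numbers are on the change of the kind of energy alone, not on how true the harmonic treatment is.

With 0.3 kcal/mol, the move of this pair's gap lies within the allowance of 0.9 kcal/mol; the pair's order holds: the 1,3-dioxolan-2-yl member has the lower barrier in electronic energy and in free energy.

How often such an estimate holds was counted on some computed cases of the class; for further cases it may hold less often.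

With the geometries unchanged, a better level, ωB97M-V/def2-TZVP, gives electronic barriers of 29.7 kcal/mol for the isobutyl member and 23.6 kcal/mol for the 1,3-dioxolan-2-yl member.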